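Start with what you can read off the drawing, the groups on and next to the reacting atoms: `CO[C:12]1=[CH:3][CH2:10][CH2:11][CH:13]=[C:2]1C.Cl[C:5]#[CH:1]>>CO[c:12]1[cH:3][cH:10][cH:11][cH:13][c:2]1C.Cl[CH:5]=[CH2:1]`. The step drawn here, read from left to right, is a transfer of two hydrogens from a cyclohexadiene to an alkyne, drawn as one step. What sits at the reacting atoms? In the ring of the cyclohexadiene, C10 and C11 are neighbouring methylene carbons, and each gives up one hydrogen, H10 from C10 and H11 from C11. Next to C10 stands C3, which bears one hydrogen and is double-bonded to C12, the carbon with the methoxy group. Next to C11 stands C13, also with one hydrogen, double-bonded to C2, the carbon with the methyl group. On the alkyne, C5 bears the chlorine and C1 bears a hydrogen. Which bonds change? H10-C10 breaks and H10-C1 forms; C11-H11 breaks and H11-C5 forms. C1-C5 goes from a triple bond to a double bond. And what is new in the products? You now have a benzene ring, and the alkyne has become chloroethene, with the former H11 on C5 alongside the chlorine and the former H10 on C1. Electronic energies in the gas phase, barriers from the separated molecules; both levels on geometries from B3LYP-D3(BJ)/def2-SVP. This step's barrier is 22.2 kcal/mol at B3LYP-D3(BJ)/def2-SVP and 25.5 kcal/mol at B3LYP-D3(BJ)/def2-TZVP: it moves by +3.3 kcal/mol. Computed alike, 46 steps of its class show a median move of +3.8 kcal/mol; the middle eight tenths reach from +3.4 kcal/mol to +4.2 kcal/mol: this step lies under the lower end of that span. For a next step of this class computed alike, add the class's median to its barrier at B3LYP-D3(BJ)/def2-SVP and allow 0.4 kcal/mol either way for the barrier at B3LYP-D3(BJ)/def2-TZVP: it held in eight of ten or more of these steps. By themselves this step's two barriers differ by 3.3 kcal/mol; once the median is added the distance is 0.5 kcal/mol (the sum: 26.0 kcal/mol): outside the allowance. This step is not among the 46 steps counted. This step's barrier is better taken from ωB97M-V/def2-TZVP, which on the same geometries gives 33.1 kcal/mol.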